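Student: How close can somebody come to the barrier and the transition-state geometry of this cycloaddition from the drawn structures alone?

Begin with what the forecaster could see, and what not. It had the whole reaction before it, `CO[c:3]1[cH:1][cH:5]o[cH:7]1.NC(=O)[CH:8]=[CH2:9]>>CO[C:3]1=[CH:1][C@@H:5]2O[C@H:7]1[C@@H:8](C(N)=O)[CH2:9]2`, the list of bonds that change, the level and the medium. It had no energy, no distance and no bond order from the calculation. To fix the names, partner A is `CO[c:3]1[cH:1][cH:5]o[cH:7]1`, which bears C1, C3, C5 and C7, and partner B is `[CH2:9]=[CH:8]C(N)=O`, which bears C8 and C9.

From the drawing alone anyone can follow the bookkeeping. C5 and C7 are the two ring carbons next to the ring oxygen. The methoxy group stands on C3, and the amide group stands on C8, while C9 is a bare methylene end. C5-C9 forms and C7-C8 forms. The ring oxygen ends up as a bridge between C5 and C7 in a bicyclic product. At the saddle point the reacting atoms make a ring of six atoms, in the exo arrangement, with the amide carbonyl group s-cis to the reacting C8-C9 double bond.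

Now the reasoning. The forecaster reasoned that the furan ring would have to give up its special stabilisation on the way to the bicycle. It thought that the methoxy group should push electron density into the four-carbon unit and help the reaction. It also reasoned that no solvent would assist in the gas phase, so it expected a moderate barrier. On the geometry, the forecaster argued that the amide would draw density away from the double bond and that C9 should be the most electrophilic site. C5-C9 was therefore expected to be the shorter of the two new contacts, and C7-C8 was expected to be the longer one. With such distances and a ring only partly disturbed, the forecaster judged that the saddle point would be central.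

Then to the computed geometry. The optimised saddle point has a C5-C9 distance of 1.98 Å at the transition state. The forecast of 2.18 Å for C5-C9 was 0.20 Å too long. The second contact comes out as a C7-C8 distance of 2.29 Å. On that distance, the forecast of 2.45 Å for C7-C8 was 0.16 Å too long. For reference, the finished bicycle shows a C5-C9 distance of 1.56 Å at the product end of the path and a C7-C8 distance of 1.58 Å.

How far have the bonds come at that point? A word on definitions: by bond order is meant the Wiberg bond order in the IAO basis, by charge the IAO charge, at B3LYP-D3(BJ)/def2-SVP. In these terms, C5-C9 stands at 54% of its change in bond order at the transition state, and C7-C8 stands at 36% of its change in bond order. Across both, the two forming bonds have made 45% of their change in bond order on average. The blind forecast that the transition state would be central holds: the saddle point is central.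

What remains is the height of the climb. As a convention, energies are given in electronic energy at B3LYP-D3(BJ)/def2-TZVP//B3LYP-D3(BJ)/def2-SVP in the gas phase, unless something else is named, and a barrier is counted from the separated molecules. The choice of functional and basis set matters for this quantity: the barrier in electronic energy above the separated molecules in the gas phase, always with the saddle point and the minima on both sides as optimised at B3LYP-D3(BJ)/def2-SVP, comes to 15.0 kcal/mol at B3LYP-D3(BJ)/def2-SVP, 11.1 kcal/mol at PBE0-D3(BJ)/def2-SVP, 13.6 kcal/mol at PBE0-D3(BJ)/def2-TZVP, 20.2 kcal/mol at ωB97X-D/def2-TZVP and 18.6 kcal/mol at B3LYP-D3(BJ)/def2-TZVP. Regarding the height, the blind forecast of 20.0 kcal/mol for the barrier in electronic energy above the separated molecules at B3LYP-D3(BJ)/def2-TZVP//B3LYP-D3(BJ)/def2-SVP in the gas phase was 1.4 kcal/mol too high, which counts as a hit.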